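Read the groups off the drawing with me: `CO[C:2](=[O:7])[CH-:6][N+:3]#[C:9]c1ccccc1Cl>>CO[c:2]1[o:7][c:9](-c2ccccc2Cl)[n:3][cH:6]1`. As drawn, from left to right, this step is a ring closure of a C-acyl nitrile ylide to an oxazole. What do you see at the reacting atoms on the left? C9 carries a phenyl ring with a chlorine ortho to the point of attachment, and a triple bond joins it to N3, which bears the formal positive charge. C6, with its one hydrogen, bears the formal negative charge and stands next to the ester group. The carbonyl carbon of that ester group is C2, its carbonyl oxygen is O7, and a methoxy group sits on C2. Follow the chain from O7 through C2, C6 and N3 to C9: its two ends are the atoms that bond. And the right side? You have a neutral molecule, an oxazole, which is a five-membered ring with a methoxy group and the chlorophenyl group as its substituents. Which bond is new? C9-O7 forms, and it closes the ring. Which bond is gone? No bond breaks as drawn. What happens to the bonds inside the chain? C2-O7 drops to a single bond, and C6-C2 rises to a double bond. In a drawing of the ring with alternating bonds, the triple bond C9-N3 becomes a double bond. The formal charges on N3 and C6 are gone. Everything here is at B3LYP-D3(BJ)/def2-SVP in the gas phase, the geometries and harmonic frequencies too; the class is one in which one molecule becomes another; both reaction energies are taken between the reactant and the product, each at its lowest located minimum, the reactant side's energy being taken off the product side's; 298.15 K, every species an ideal gas at 1 atm; the entropy term means minus the temperature times the entropy of the product side less that of the reactant side, so lost entropy shows as a plus. A correction of +3.2 kcal/mol leads from this step's reaction energy of -20.4 kcal/mol in electronic energy to -17.2 kcal/mol in free energy. The correction splits into +1.0 kcal/mol from zero-point energy and thermal enthalpy and +2.2 kcal/mol from the entropy term. Whatever the class, over 17,607 computed steps in which one molecule becomes another, the largest with 26 non-hydrogen atoms, the median of the corrections is +0.1 kcal/mol and four in five fall between -1.6 kcal/mol and +3.1 kcal/mol; without a class to go by, the rule by the count of molecules gives the estimate: the electronic reaction energy itself, with a margin of 3.0 kcal/mol. For the 54 steps counted in this class alone the correction has a median of +4.0 kcal/mol and spans +2.9 kcal/mol to +4.7 kcal/mol in four cases of five; the step told here stands inside that range. The reaction energy in free energy of a further step of this class is estimated as its electronic reaction energy plus 4.0 kcal/mol, the margin being 1.1 kcal/mol, that range's farthest reach from its median, which covers at least four in five of the counted steps; the margins told here describe the correction's spread, not the reaction energy's accuracy. On this step the rule by the count of molecules adds nothing: -20.4 kcal/mol against -17.2 kcal/mol computed, 3.2 kcal/mol apart, outside the count's margin of 3.0 kcal/mol. Worked with the class's median, -20.4 kcal/mol plus 4.0 kcal/mol comes to -16.4 kcal/mol, which lies 0.8 kcal/mol from the computed -17.2 kcal/mol, inside the class's margin of 1.1 kcal/mol; here the class's rule comes nearer.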